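`[CoH:4]<-1(<-[C-]#[O+])(<-[C-:3]#[O+])(<-[P:2](C)(C)C)<-[CH2:1]=[CH:6]1CN([C@@H]1CC(=O)c2c1cccc2)[C@H]1c2c(CCC1)cccc2>>[Co:4](<-[C-:3]#[O+])([CH2:1][CH2:6]CN([C@@H]1CCCc2ccccc12)[C@H]1c2c(C(=O)C1)cccc2)(<-[C-]#[O+])<-[P:2](C)(C)C`

Begin at the benzene ring fused to a six-membered carbon ring, where the ring carbon bonded to the benzene ring carries a nitrogen. That nitrogen also carries a five-membered ring, which holds a ketone and is fused to a second benzene ring. Its third bond goes to a methylene group that leads on to C6. C6 is double-bonded to C1, the terminal carbon of the alkene, and both carbons sit on Co4, which also bears H4. An arrow in the drawing shows a ligand atom that lends electrons to the metal, and neighbouring carbons with arrows are held side-on as one unit. The ligands of Co4 at the start include trimethylphosphine and two carbon monoxide ligands.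

What kind of step is drawn? The drawing shows an insertion of an alkene into a cobalt-hydrogen bond that gives the linear alkyl. Which bonds take part? C6-H4 forms, and Co4-H4 and Co4-C6 pass into an agostic contact. The origin of the geometries and energies is OrbMol v2, which is a neural network potential; OrbMol v2 aims to copy ωB97M-V/def2-TZVPD, and a small network taught at that level on similar steps corrected energies and geometries alike.

The drawing leaves several matters open. What stands opposite H4 on the metal? On Co4, P2 starts opposite H4. Does the alkene have to turn before H4 can reach C6? At the start the alkene is already lined up with the bond from Co4 to H4. Which spin state applies along the path? All three points were computed with paired spins, as a singlet. Were other arrangements around the metal tried? Forms with the ligands rearranged were not computed. What becomes of H4 and C6 on the metal once the alkyl has formed? It is not drawn, but at the end H4 and C6 are still held by Co4, an agostic contact.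

The lengths now carry the walk through the three points, starting at the moving hydrogen. C6-H4 is 1.61 Å in the transition structure and 1.22 Å in the product form. Co4-H4 measures 1.49 Å in the transition state, against 1.47 Å in the reactant form and 1.65 Å in the product form. Co4-C6 runs from 2.24 Å through 2.14 Å at the transition state to 2.16 Å. The carbon chain and the other ligands come next. C6-C1 is 1.36 Å in the reactant form, 1.40 Å at the saddle point and 1.48 Å in the product form. At the transition state Co4-C1 is 2.07 Å, in the product form 1.97 Å. In the reactant form Co4-C3 is 1.76 Å, at the saddle point 1.79 Å, in the product form 1.82 Å. At the transition state Co4-P2 comes to 2.16 Å; it is 2.19 Å in the reactant form and 2.13 Å in the product form.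

The energies close the walk. Gas-phase electronic energy is meant, measured from the starting form. The step passes over a barrier of 3.1 kcal/mol. The path began from a single initial conformer. The end lies at -0.5 kcal/mol against the start, which counts as level. The electronic energies hold no zero-point energy, while a hydrogen moves in this step. Just this step of the cycle was calculated. Which carbon ends on cobalt was set by the drawing and not found by the calculation.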